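What sits on the reacting atoms? One reactant is `[CH4:4]`, whose carbon C4 carries nothing but hydrogens, H4 among them. The other is `CC(=O)N=[C:2]=[O:8]`: here C2 is doubly bonded to the terminal oxygen O8 on one side and to nitrogen on the other, and that nitrogen bears an acetyl group. The acetyl group keeps all its drawn bonds in the product `CC(=O)/N=C(\C)O`.

Which bonds have to change? C4-C2 forms, O8-H4 forms, and C4-H4 breaks. C2-O8, drawn double in the reactant, drops to a single bond in the product. The four atoms C4, H4, O8 and C2 make up a ring of four at the saddle point.

What would one expect from the structures alone? The forecaster reasoned that the carbon-hydrogen bond of the hydrocarbon is strong and unpolarised, and that its carbon has neither a lone pair nor a pi system with which to begin bonding. It reasoned that the acetyl group should make the central carbon more electrophilic, but that a four-membered ring would give the migrating hydrogen poor overlap at both carbon and oxygen. The forecaster concluded that the barrier should be very high. The forecaster thought that breaking the strong bond is the main cost, so C4-H4 should be stretched substantially. The forming O8-H4 contact was expected to remain well beyond a normal hydroxyl length. In bond-order terms the forecaster judged that the breaking bond would have given up more than the forming bond to oxygen would have taken on.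

How long are the changing bonds at the saddle point? The calculation gives 1.88 Å for C4-C2 and 1.34 Å for O8-H4 and 1.33 Å for C4-H4 at the transition state. On the breaking bond: the forecast of 1.45 Å for C4-H4 was 0.12 Å too long, which counts as a hit. On the bond to oxygen: the forecast of 1.25 Å for O8-H4 was 0.09 Å too short, which counts as a hit.

How far has each bond come? A word on terms is needed here: by bond order is meant the Wiberg bond order in the IAO basis, by charge the IAO charge, at B3LYP-D3(BJ)/def2-SVP on the data set's geometries. On the two bonds to hydrogen: C4-H4 has made 64% of its change in bond order at the transition state, and O8-H4 has made 31% of its change in bond order. On these two set side by side: the blind forecast that C4-H4 would be further along than O8-H4 at the transition state holds: C4-H4 is further along than O8-H4 at the transition state. For the carbon-carbon bond, C4-C2 has made 50% of its change in bond order at the transition state. The carbonyl-type bond of the ring shows a C2-O8 bond order of 1.43.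

Where does the saddle point stand between the two sides? Over the whole set, the three forming and breaking bonds have made 48% of their change in bond order on average, and this is a central transition state.

How is the charge spread over the ring? The calculation finds C4 with a charge of -0.60 e at the transition state and H4 with a charge of 0.36 e. Across the ring it finds O8 with a charge of -0.47 e and C2 with a charge of 0.47 e.

How high is the barrier? The convention comes before the number: barriers are counted from the separate reactants, each as the data set optimised it on its own; unless something else is named they are given in electronic energy, in the gas phase, at B3LYP-D3/TZVP. The energies are the RGD1 data set's own, at B3LYP-D3/TZVP; the set assigned the saddle point to this reaction with a trained classifier and reports no path followed from it at a DFT level; bond orders and charges are ours, at B3LYP-D3(BJ)/def2-SVP on the data set's geometries. The calculation gives a barrier in electronic energy at B3LYP-D3/TZVP in the gas phase (above the separate reactants, each as the data set optimised it on its own) that comes to 80.5 kcal/mol. On the height: the blind forecast of 62.0 kcal/mol for the barrier in electronic energy at B3LYP-D3/TZVP in the gas phase (above the separate reactants, each as the data set optimised it on its own) was 18.5 kcal/mol too low.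

How do the two sides compare? The calculation gives a reaction energy in electronic energy at B3LYP-D3/TZVP in the gas phase (between the molecules of the two sides, each as the data set optimised it on its own) that comes to 6.1 kcal/mol. For the way back it gives a 74.4 kcal/mol reverse barrier in electronic energy at B3LYP-D3/TZVP in the gas phase (above the product as the data set optimised it on its own).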